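`COC(=O)[C:4]([C:1](C1CCC1)=[CH2:6])=[N+:5]=[N-:7]`

The diazo carbon C4 carries a methyl ester group and is bonded to C1, which bears a cyclobutyl group and is doubly bonded to the methylene end C6 in the reaction `COC(=O)[C:4]([C:1](C1CCC1)=[CH2:6])=[N+:5]=[N-:7]>>COC(=O)[C:4]1=[C:1](C2CCC2)[CH2:6][N:7]=[N:5]1`. As drawn, from left to right, this step is a 1,5-electrocyclisation of a vinyldiazo compound to a 3H-pyrazole. The reactant is an open chain of the atoms C6, C1, C4, N5 and N7, with C6 and its two hydrogens at one end and N7 at the other. N5 carries a formal positive charge and N7 a formal negative charge. The new bond is C6-N7, which forms between the two ends of this chain and closes a five-membered ring of C4, C1, C6, N7 and N5. C6-C1 drops to a single bond, and C1-C4 rises to a double bond. C6 becomes the methylene carbon of the ring, between C1 and N7. In the product, N5 is singly bonded to C4 and doubly bonded to N7, and no atom carries a formal charge. Nothing was optimised in a solvent model: the gas-phase geometries are kept, and the energy in such a model is computed on them as they are; barriers are told in electronic energy, at B3LYP-D3(BJ)/def2-SVP; as its zero a barrier has the reactant at its lowest located minimum. This step's barrier is 25.8 kcal/mol in a conductor-like polarizable continuum model of acetonitrile and 25.5 kcal/mol in the SMD (solvation model based on density) continuum model of acetonitrile: the change of model shifts the barrier by -0.3 kcal/mol. With 97 steps of this class counted, this change of model moves the barrier by -0.6 kcal/mol in the median; -0.7 kcal/mol to -0.3 kcal/mol covers eight of ten steps; this step is one of the counted; it lies at the upper edge of that span. Should a further step of the class come up, take 0.6 kcal/mol off its barrier in the conductor-like model of acetonitrile to estimate the one in the SMD model of acetonitrile, plus or minus 0.3 kcal/mol, the farthest that the span runs from its median; the margin takes up the spread of the shift: how near a continuum model comes to a real solvent is another matter. Worked through for this step, 25.8 kcal/mol less 0.6 kcal/mol equals 25.2 kcal/mol, beside 25.5 kcal/mol computed in the SMD model of acetonitrile, a distance of 0.3 kcal/mol, inside the margin; the barrier in the conductor-like model of acetonitrile, left as it is, lies just as far from the value computed in the SMD model of acetonitrile, 0.3 kcal/mol.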